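`FC(F)(F)[C:6]#[N+:7][O-:8].COC[C:5]#[CH:9]>>COC[c:5]1[o:8][n:7][c:6](C(F)(F)F)[cH:9]1`

`C[C:6]#[N+:7][O-:8].COC[C:5]#[CH:9]>>COC[c:5]1[o:8][n:7][c:6](C)[cH:9]1`

Read from left to right, both reactions drawn here are of one class: each is a 1,3-dipolar cycloaddition of a nitrile oxide to an alkyne.

The two drawings differ in one group: C6 of the nitrile oxide carries a trifluoromethyl group in the trifluoromethyl member and a methyl group in the methyl member. That group is bonded directly to C6, and C6 is a reacting atom: it picks up one of the new bonds. In the nitrile oxide, C6 is triple-bonded to N7 and N7 carries O8, with a plus charge drawn on N7 and a minus charge on O8. The other partner is the same small alkyne in both members: C5 and C9 share the triple bond, C9 is the end carbon with its hydrogen, and C5 carries a methylene group tied to a methoxy group. Two new bonds join the molecules, C6-C9 and O8-C5, one at each end of the three-atom chain of the nitrile oxide. No bond breaks as drawn. C6-N7 and C9-C5 are triple bonds at the start and ring bonds in the product. The products are isoxazoles, each a ring of five atoms running O8, N7, C6, C9, C5. Both carry the methoxymethyl chain on C5 and the hydrogen on C9, and on C6 each keeps its member's group.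

Either member's barrier starts from the separated molecules; the barriers are told in electronic energy, in the gas phase; the energies at both levels rest on the geometries optimised at B3LYP-D3(BJ)/def2-SVP; at 1.0 kcal/mol or less a gap counts as too close to call.

At M06-2X/def2-TZVP, the trifluoromethyl member has a barrier of 13.3 kcal/mol and the methyl member one of 15.9 kcal/mol: the trifluoromethyl member has the lower one, by 2.6 kcal/mol.

At ωB97M-V/def2-TZVP the calculation gives 11.1 kcal/mol for the trifluoromethyl member and 13.3 kcal/mol for the methyl member; the gap is 2.2 kcal/mol, and the lower barrier is the trifluoromethyl member's.

Going from M06-2X/def2-TZVP to ωB97M-V/def2-TZVP, the barrier of the trifluoromethyl member moves by -2.2 kcal/mol, that of the methyl member by -2.6 kcal/mol; with its sign, as the methyl member's barrier less the trifluoromethyl member's, the gap reads +2.6 kcal/mol and then +2.2 kcal/mol: a move of 0.4 kcal/mol.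

Among 101 counted pairs that 82 reactions of the class form, a gap moves by 0.1 kcal/mol in the median where a barrier moves by 3.0 kcal/mol (sizes alone), and by 0.5 kcal/mol or less in eight pairs of ten; the order that is called at M06-2X/def2-TZVP, in 44 pairs, stands at ωB97M-V/def2-TZVP in 41, is turned round in none and is too close to call in 3; the count holds this pair too.

Turning to a further pair of the class, the gap at ωB97M-V/def2-TZVP is usually found within 0.5 kcal/mol of the gap at M06-2X/def2-TZVP; a single barrier is another matter: its median move, 3.0 kcal/mol, is at least twice the gap's, 0.1 kcal/mol; these numbers leave aside how near either level comes to the truth.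

For this pair the gap's move is 0.4 kcal/mol: within the 0.5 kcal/mol of eight in ten; the trifluoromethyl member has the lower barrier at M06-2X/def2-TZVP and at ωB97M-V/def2-TZVP alike: the order holds.

How often such an estimate holds was counted on some computed cases of the class; for further cases it may hold less often.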